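The reactant in `CC(=O)c1ccc([C:1]2=[C:9](C)[CH2:2][N:8]=[N:7][CH2:4]2)cc1>>CC(=O)c1ccc([C:1]([C:9](C)=[CH2:2])=[CH2:4])cc1.[N:8]#[N:7]` carries an aryl ring with a para acetyl group on C1 and a methyl group on C9. The drawn double bond C9-C1 joins these two substituted carbons. Two methylene carbons stand beside them, C2 on C9 and C4 on C1. Each of these is bound to one nitrogen of the nitrogen-nitrogen double bond, C2 to N8 and C4 to N7, and the ring holds six atoms.

Which bonds must change? Two bonds break, C2-N8 and C4-N7. The two nitrogens depart as dinitrogen, and the carbons remain as a diene with methylene ends at C2 and C4.

The step drawn here, read from left to right, is a retro-Diels-Alder loss of dinitrogen from a 3,6-dihydropyridazine to a diene.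

What should the energy of this step look like from the structures alone? The forecaster reasoned that dinitrogen was an exceptionally stable fragment to lose. It reasoned that the new diene would gain further conjugation with the aryl ring at C1. The forecaster expected a strongly exothermic step. It expected the aryl and methyl groups to stabilise the forming diene and lower the barrier. It expected a barrier within reach of gentle heating.

How high is the barrier, then? Unless something else is named, an energy here is an electronic energy at ωB97M-V/def2-TZVP on geometries from B3LYP-D3(BJ)/def2-SVP in the gas phase, and a barrier is counted from the reactant at its lowest located minimum. The calculation finds a 14.6 kcal/mol barrier in electronic energy above the reactant at its lowest located minimum at ωB97M-V/def2-TZVP//B3LYP-D3(BJ)/def2-SVP in the gas phase. The blind forecast of 24.0 kcal/mol for the barrier in electronic energy above the reactant at its lowest located minimum at ωB97M-V/def2-TZVP//B3LYP-D3(BJ)/def2-SVP in the gas phase came out 9.4 kcal/mol too high.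

What of the other starting point, the end of the path itself? Counting from there yields a 14.6 kcal/mol barrier in electronic energy above the minimum at the reactant end of the path at ωB97M-V/def2-TZVP//B3LYP-D3(BJ)/def2-SVP in the gas phase.

What do other levels make of the same saddle point? On the geometries optimised at B3LYP-D3(BJ)/def2-SVP, the saddle point's and those of the minima on both sides, the barrier in electronic energy above the reactant at its lowest located minimum in the gas phase comes to 11.6 kcal/mol at B3LYP-D3(BJ)/def2-SVP, 10.8 kcal/mol at B3LYP-D3(BJ)/6-31G(d), 15.7 kcal/mol at ωB97X-D/6-311+G(d,p), 15.7 kcal/mol at ωB97X-D/def2-TZVP and 14.6 kcal/mol at ωB97M-V/def2-TZVP.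

Three shifts come out of that row. In electronic energy in the gas phase, the change from B3LYP-D3(BJ)/def2-SVP to ωB97X-D/6-311+G(d,p)//B3LYP-D3(BJ)/def2-SVP raises the barrier, counted from the reactant at its lowest located minimum, by 4.1 kcal/mol. Likewise, in electronic energy in the gas phase, the change from B3LYP-D3(BJ)/def2-SVP to ωB97X-D/def2-TZVP//B3LYP-D3(BJ)/def2-SVP raises the barrier, counted from the reactant at its lowest located minimum, by 4.1 kcal/mol. Then, in electronic energy in the gas phase, the change from B3LYP-D3(BJ)/def2-SVP to B3LYP-D3(BJ)/6-31G(d)//B3LYP-D3(BJ)/def2-SVP moves the barrier, counted from the reactant at its lowest located minimum, by 0.8 kcal/mol, which counts as about the same.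

What does a continuum around the molecule do to the barrier? Going from the gas phase to a conductor-like polarizable continuum model of toluene at B3LYP-D3(BJ)/def2-SVP, in electronic energy, raises the barrier, counted from the reactant at its lowest located minimum, by 1.2 kcal/mol, and going from the gas phase to the SMD (solvation model based on density) continuum model of toluene at B3LYP-D3(BJ)/def2-SVP, in electronic energy, raises the barrier, counted from the reactant at its lowest located minimum, by 1.8 kcal/mol. For the second medium, going from the gas phase to a conductor-like polarizable continuum model of acetonitrile at B3LYP-D3(BJ)/def2-SVP, in electronic energy, raises the barrier, counted from the reactant at its lowest located minimum, by 2.2 kcal/mol, and going from the gas phase to the SMD (solvation model based on density) continuum model of acetonitrile at B3LYP-D3(BJ)/def2-SVP, in electronic energy, raises the barrier, counted from the reactant at its lowest located minimum, by 3.1 kcal/mol.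

Where does the step lead? The path ends with a reaction energy in electronic energy between the minima at the two ends of the path at ωB97M-V/def2-TZVP//B3LYP-D3(BJ)/def2-SVP in the gas phase that comes to -35.5 kcal/mol. The step also carries a reaction energy in electronic energy between the minima at the two ends of the path at B3LYP-D3(BJ)/def2-SVP in the gas phase that comes to -30.3 kcal/mol. The calculation reports a reaction energy in electronic energy between the separate, relaxed molecules of the two sides at ωB97M-V/def2-TZVP//B3LYP-D3(BJ)/def2-SVP in the gas phase that comes to -34.6 kcal/mol. The blind forecast of -52.0 kcal/mol for the reaction energy in electronic energy between the separate, relaxed molecules of the two sides at ωB97M-V/def2-TZVP//B3LYP-D3(BJ)/def2-SVP in the gas phase came out 17.4 kcal/mol too low.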